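`O=S(=O)(c1ccccc1)[CH:5]=[N+:3]=[N-:9].c1coc([C:7]#[CH:1])n1`

The bonds to account for are C5-C1, N9-C7, C5-N3, C1-C7 and N9-N3, all in `O=S(=O)(c1ccccc1)[CH:5]=[N+:3]=[N-:9].c1coc([C:7]#[CH:1])n1>>O=S(=O)(c1ccccc1)[C@@H:5]1[N:3]=[N:9][C:7](c2ncco2)=[CH:1]1`. As drawn, from left to right, this step is a 1,3-dipolar cycloaddition of a diazo compound to an alkyne.

The left side holds two molecules. The diazo compound has a chain of three atoms, C5, N3 and N9, drawn with a positive charge on N3 and a negative charge on N9. C5 carries one hydrogen and a phenylsulfonyl group: the sulfur sits directly on C5, and it holds two oxygens and a phenyl ring. The alkyne is terminal. C1 carries one hydrogen, and C7 carries an oxazole ring, attached through the ring carbon that lies between the ring oxygen and the ring nitrogen.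

Now the pairing of the ends. C5-C1 forms, joining the diazo carbon to the hydrogen-bearing end of the alkyne. N9-C7 forms, joining the outer nitrogen to the alkyne carbon that holds the oxazole. C5-N3 drops to a single bond. C1-C7 drops to a double bond. N9-N3 is drawn double on both sides of the arrow. Every pair of atoms joined on the left stays joined on the right, and no bond breaks. The phenyl ring and the oxazole ring stand outside the list of bonds that change.

On the right, C5, N3, N9, C7 and C1 make up one five-membered ring, with the two nitrogens as neighbours in it. The product is drawn with no formal charges. C5 is now a saturated ring carbon with four different neighbours, namely hydrogen, sulfur, N3 and C1, and it is drawn with a defined configuration. The phenylsulfonyl group stays on C5, so it sits between N3 and C1 in the ring. The oxazole stays on C7, flanked by N9 and C1. C1 keeps its hydrogen and is doubly bonded to C7 in the product.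

Counted from the complex of the two partners, the energies are electronic, at B3LYP-D3(BJ)/def2-SVP in the gas phase; how far a bond has come is measured by the share made of its change in Wiberg bond order from end to end of the path. 17.9 kcal/mol up to the saddle point, -49.9 kcal/mol from end to end of the path. At the saddle point C5-C1 measures 2.14 Å (bond order 0.35) and N9-C7 measures 2.51 Å (bond order 0.19). At the saddle point the two forming bonds have come 25% of their way on the mean; its class, 233 steps computed alike, has a median of 27%, with eight of ten from 23% to 30%: this step lies inside that span. Halved at the median of their reaction energies, -44.0 kcal/mol, these steps show a median of 25% at the saddle points of the more downhill half and of 28% in the other half: in this class the bonds have come less far at the saddle points of the more downhill steps; this step is of the more downhill half. Three classes computed alike, in the order of their median reaction energies, each with that median and with the median of how far the bonds have come at its saddle points: this step's class, 233 steps: -44.0 kcal/mol, 27%; a 1,3-dipolar cycloaddition of a diazo compound to an alkene, 657 steps: -23.3 kcal/mol, 34%; a [1,7]-sigmatropic hydrogen shift, 67 steps: -3.7 kcal/mol, 49%. Eight of ten or more of the steps of this step's class keep within 4 points of its median; allow for as much on a next step of the class; less far the more downhill that next step is. At the more reliable ωB97M-V/def2-TZVP the median reaction energy for the 1,3-dipolar cycloaddition of a diazo compound to an alkene would be about -31 kcal/mol in place of -23.3 kcal/mol.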